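`CS(=O)(=O)[C:8]([CH:2]=[CH2:9])=[CH2:5].O=C[CH:7]=[CH2:1]`

Before any energy, what do the drawings settle? Both reactions join acrolein, `[CH2:1]=[CH:7]C=O`, to a diene with one group on C8. That group is methylsulfonyl in `[CH2:9]=[CH:2][C:8](=[CH2:5])S(C)(=O)=O` and fluoro in `[CH2:9]=[CH:2][C:8](=[CH2:5])F`, and nothing else differs. The two bonds that form are C9-C1 and C5-C7, and a ring of six atoms closes. C8 itself gains no new bond. It does stand next to C5, one of the atoms that does gain a bond, while C2 lies between C8 and C9. In the product C2-C8 rises to a double bond, with C8 still holding the group, while C2-C9, C5-C8 and C1-C7 drop to single bonds.

What should this one change do to the barrier? The forecaster reasoned that the fluoro group would withdraw along the bonds and push back through its lone pairs. The forecaster expected that diene to stay roughly as nucleophilic as the parent. The forecaster reasoned that the methylsulfonyl group would pull density out of its diene and lower the filled frontier orbital. That should worsen the match with acrolein and raise the barrier. The forecaster concluded that the fluoro member would have the lower barrier, and it guessed a size for the gap.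

Unless something else is named, an energy here is an electronic energy at ωB97M-V/def2-TZVP on geometries from B3LYP-D3(BJ)/def2-SVP in the gas phase, and a barrier is counted from the separated molecules. The blind forecast that the fluoro member would have the lower barrier does not hold: the barrier in electronic energy above the separated molecules at ωB97M-V/def2-TZVP//B3LYP-D3(BJ)/def2-SVP in the gas phase for the fluoro member, 18.2 kcal/mol, is higher than that for the methylsulfonyl member, 13.8 kcal/mol. On the size of the difference, the blind forecast of 2.5 kcal/mol for the gap by which the fluoro member would lie below the other, both barriers taken in electronic energy above the separated molecules at ωB97M-V/def2-TZVP//B3LYP-D3(BJ)/def2-SVP in the gas phase, came out 6.9 kcal/mol too large. In the calculation, the barrier in electronic energy above the separated molecules at ωB97M-V/def2-TZVP//B3LYP-D3(BJ)/def2-SVP in the gas phase of the fluoro member lies 4.4 kcal/mol above that of the methylsulfonyl member.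

An energy alone says nothing about the structures, so what has to be known at each saddle point? The group stands next to C5. The bond to ask about is C5-C7, and then C9-C1. By bond order is meant the Wiberg bond order in the IAO basis, at B3LYP-D3(BJ)/def2-SVP. How long are these bonds? The methylsulfonyl member shows C9-C1 at 2.11 Å and C5-C7 at 2.53 Å at the transition state of the methylsulfonyl member, and the fluoro member shows C9-C1 at 2.05 Å and C5-C7 at 2.55 Å at the transition state of the fluoro member. The two members are about the same in the C5-C7 distance, the mean share of their change in bond order that the two forming bonds have made and the synchronicity, all at the transition state.

What of C9-C1, at the other end of the diene? C9-C1 at the transition state of the fluoro member, 2.05 Å, is shorter than that bond at the transition state of the methylsulfonyl member, 2.11 Å. And how do the two bonds stand within each member? At the transition state of the methylsulfonyl member, C5-C7 is less advanced than C9-C1, and C9-C1 is further along than C5-C7 at the transition state of the fluoro member. Where on the path do these saddle points stand? The transition state is early in both members.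

Where does each step end, once the ring has closed? The reaction energy in electronic energy between the separate, relaxed molecules of the two sides at ωB97M-V/def2-TZVP//B3LYP-D3(BJ)/def2-SVP in the gas phase for the fluoro member, -45.7 kcal/mol, is higher than that for the methylsulfonyl member, -50.5 kcal/mol.

One question remains for a sceptic: does the difference in barriers hang on the method used for the energies? The barrier in electronic energy above the separated molecules at B3LYP-D3(BJ)/def2-SVP in the gas phase for the fluoro member, 11.1 kcal/mol, is higher than that for the methylsulfonyl member, 6.3 kcal/mol.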